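`CO[C:2](=O)[C@@:8]1(C)[CH:4]=[CH:3][C:6](C(C)C)=[CH:5]1`

The reactant is a five-membered carbon ring with two ring double bonds. C8 is its one saturated ring carbon, and it bears a methyl group and the ester group, attached through the ester carbon C2. On one side of C8 stands C4, a ring carbon with one hydrogen, doubly bonded to C3. On the other side stands C5, doubly bonded to C6, the ring carbon with the isopropyl group.

The reaction as drawn is `CO[C:2](=O)[C@@:8]1(C)[CH:4]=[CH:3][C:6](C(C)C)=[CH:5]1>>CO[C:2](=O)[C@@H:4]1[C:8](C)=[CH:5][C:6](C(C)C)=[CH:3]1`. The step drawn here, read from left to right, is a [1,5]-sigmatropic shift of an acyl group around a cyclopentadiene ring.

C2-C8 breaks and C2-C4 forms. C8-C5 rises to a double bond and C3-C6 rises to a double bond. C4-C3 drops to a single bond and C6-C5 drops to a single bond. As drawn, C4 ends as the saturated ring carbon with its hydrogen and the ester group, while the methyl group stays on C8 and the isopropyl group stays on C6.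

From these structures the forecaster reasoned that C2 could bridge C8 and C4 in one transition state. The forecaster pictured the low-lying pi orbital of the carbonyl group interacting with the diene. The forecaster argued that an electrophilic carbonyl carbon would migrate more readily than an alkyl group. The barrier should therefore stay under that of a methyl shift. The forecaster expected a path in a single stage. C2 would have to lift away from C8 before leaning toward C4, so C2-C8 should change ahead of C2-C4. The forecaster judged the bonding change nearly symmetric and expected a central transition state.

In what follows, the level is B3LYP-D3(BJ)/def2-SVP in the gas phase and the energies are given in electronic energy, unless something else is named; a barrier is counted from the minimum at the reactant end of the path. Bond orders are Wiberg bond orders in the IAO basis. For the bonds C2-C4 and C2-C8, at 3% of the stretch of the path in which the bonds change the electronic energy at B3LYP-D3(BJ)/def2-SVP in the gas phase is 7.5 kcal/mol above the minimum at the reactant end of the path, with C2-C4 at 2.25 Å (bond order 0.06), C2-C8 at 1.56 Å (0.87).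

Where does the transition state lie? The transition state lies at 51% of the stretch of the path in which the bonds change. What do C2-C4 and C2-C8 show there? At 51% of the stretch of the path in which the bonds change the electronic energy at B3LYP-D3(BJ)/def2-SVP in the gas phase is 27.9 kcal/mol above the minimum at the reactant end of the path, with C2-C4 at 1.88 Å (bond order 0.44), C2-C8 at 1.89 Å (0.43). The blind forecast that the transition state would be central holds: judged by how far the bond changes have come at the transition state, 50% on average (under 40% early, over 60% late), the transition state is central; the per cent of the stretch says where it lies on the way, which is another measure.

For the two bonds at C2, C2-C8 is half changed at 49% of the stretch of the path in which the bonds change, and C2-C4 is half changed at 53% of that stretch. Do they change together or one after the other? The blind forecast that C2-C8 would change before C2-C4 along the path stays open: the calculation does not settle it. As for the shape of the profile, the forecast that the path would run in one stage holds: along the path the bonds change in one stage.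

How high is the climb? With the energies evaluated on the same geometries, the calculation arrives at a 30.9 kcal/mol barrier in electronic energy above the minimum at the reactant end of the path at ωB97M-V/def2-TZVP//B3LYP-D3(BJ)/def2-SVP in the gas phase. The path's own profile has a 27.9 kcal/mol barrier in electronic energy above the minimum at the reactant end of the path at B3LYP-D3(BJ)/def2-SVP in the gas phase. The blind forecast of 26.0 kcal/mol for the barrier in electronic energy above the minimum at the reactant end of the path at B3LYP-D3(BJ)/def2-SVP in the gas phase lies 1.9 kcal/mol under the calculated value and counts as a hit.

Back at the bonds to C2, at 98% of the stretch of the path in which the bonds change the electronic energy at B3LYP-D3(BJ)/def2-SVP in the gas phase is 5.8 kcal/mol above the minimum at the reactant end of the path, with C2-C4 at 1.55 Å (bond order 0.88), C2-C8 at 2.27 Å (0.06). At 98% of that stretch the path is not yet at its end: the energy there lies 9.7 kcal/mol above the minimum at the product end of the path. The step as a whole carries a -3.9 kcal/mol reaction energy in electronic energy between the minima at the two ends of the path at B3LYP-D3(BJ)/def2-SVP in the gas phase.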